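Take the bonds to be made and broken, by their atom labels, and read them off this reaction: `Br[c:9]1[cH:6][cH:5]o[cH:3]1.C[C:4](c1ncco1)=[S:1]>>C[C@@:4]1(c2ncco2)[C@H:5]2O[C@H:3]([C:9](Br)=[CH:6]2)[S:1]1`. As drawn, from left to right, this step is a hetero-Diels-Alder reaction of a diene with a thiocarbonyl compound. What is the diene here? It is a bromofuran: a five-membered ring of C3, C9, C6, C5 and one oxygen, with bromine on C9 and hydrogen on C3, C5 and C6. And the partner? It is a thioketone, with C4 double-bonded to S1; C4 also bears a methyl group and an oxazole ring, joined through the ring carbon that stands between its nitrogen and its oxygen. Which bonds form? Two of them: C5-C4 and C3-S1. Does any bond break outright? As drawn, none does. C4-S1 drops to a single bond, C5-C6 and C9-C3 each drop to a single bond, and C6-C9 rises to a double bond. What is new in the product, then? You now have a ring closed through C3, S1, C4 and C5, with the furan oxygen bridging C3 and C5. C3 now bears S1, the oxygen, C9 and one hydrogen, and C5 bears C4, the oxygen, C6 and one hydrogen. Gas phase, electronic energies, barriers from the separated molecules; the geometries come from B3LYP-D3(BJ)/def2-SVP. +2.1 kcal/mol: by so much this step's barrier moves from B3LYP-D3(BJ)/def2-SVP, 7.4 kcal/mol, to ωB97M-V/def2-TZVP, 9.5 kcal/mol. The 148 steps of its class computed alike show +6.1 kcal/mol in the median for that change, eight of ten between +3.9 kcal/mol and +7.2 kcal/mol: this step lies under the lower end of that span. For a next step of this class computed alike, add the class's median to its barrier at B3LYP-D3(BJ)/def2-SVP and allow 2.2 kcal/mol either way for the barrier at ωB97M-V/def2-TZVP: eight of ten or more of the steps counted came within the allowance. On this step itself the barrier at B3LYP-D3(BJ)/def2-SVP lies 2.1 kcal/mol from the one at ωB97M-V/def2-TZVP; the median added brings it to 13.5 kcal/mol, 4.0 kcal/mol away: outside the allowance; here the barrier at B3LYP-D3(BJ)/def2-SVP taken as it is lies nearer than the sum. None of the 148 steps counted is this step.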